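Let us begin with what the forecaster has on the board: two structures, the bonds that change, the level, the medium and what is being asked. It has no number from the calculation. We write the reaction as drawn, `COC(=O)[N:4]=[N+:2]=[N-:1].CC(=O)N(C)[CH:3]=[CH2:6]>>COC(=O)[N:4]1[N:2]=[N:1][CH2:6][C@@H:3]1N(C)C(C)=O`, and read it from left to right. The step drawn here, read from left to right, is a 1,3-dipolar cycloaddition of an azide to an alkene. Partner A is `COC(=O)[N:4]=[N+:2]=[N-:1]`, which bears N1, N2 and N4, and partner B is `[CH2:6]=[CH:3]N(C)C(C)=O`, which bears C3 and C6.

Now we read the drawing slowly, atom by atom. The ester group stands on N4, N1 is the far end of the azide, the amide nitrogen stands on C3, and C6 is the terminal carbon of the double bond. The new bonds are N4-C3 and N1-C6, so a ring of five atoms closes, made of N4, N2, N1, C6 and C3. In the drawn product N4-N2 drops to a single bond, and C3-C6 drops to a single bond as well.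

Let us follow the forecaster's line from here. The forecaster reasoned that the ester on N4 would lower the frontier orbitals of partner A. It reasoned that the amide nitrogen of partner B would push electron density onto C6. The forecaster inferred that C6 would be the nucleophilic carbon, and that C3 could carry positive charge. It mistakenly pictured N1 as the nucleophilic end of the azide and N4 as the electrophilic end, when in an azide the substituted nitrogen is the nucleophilic end and the terminal nitrogen the electrophilic one. The forecaster concluded that N1-C6 should be clearly more advanced at the transition state, and that N4-C3 should stay noticeably longer. It also guessed a length for each of these two contacts. The forecaster judged that the ester and the amide would each activate their partner. It reasoned that a strongly exothermic step would put the transition state neither early nor late. The forecaster concluded that the transition state would be central, and it guessed a barrier above the complex of the two partners.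

We now turn to the calculation, and we start with the geometry of the saddle point. The optimised structure has N1-C6 measuring 2.04 Å at the transition state. The forecast of 2.10 Å for N1-C6 was 0.06 Å too long, which counts as a hit. For the other contact we write down N4-C3 measuring 2.28 Å. The forecast of 2.40 Å for N4-C3 was 0.12 Å too long, which counts as a hit.

Lengths give us one ruler, and we would like a second for how far each bond has come. The bond orders are of Wiberg's kind, in the IAO basis and the charges are IAO charges, at B3LYP-D3(BJ)/def2-SVP. On the two new bonds we read a bond order of 0.42 for N1-C6 at the transition state and a bond order of 0.24 for N4-C3. The three bonds of the starting molecules stand at a bond order of 1.30 for N4-N2, a bond order of 2.15 for N2-N1 and a bond order of 1.47 for C3-C6. Let us put these on a common scale: N1-C6 has made 42% of its change in bond order, and N4-C3 has made 26% of its change in bond order. N1-C6 is further along than N4-C3 at the transition state. The two forming bonds have made 34% of their change in bond order on average at the transition state. The blind forecast that the transition state would be central does not hold: this is an early transition state.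

Which frontier pairing is the close one? The gap from the HOMO of partner A to the LUMO of partner B at B3LYP-D3(BJ)/def2-SVP, 8.1 eV, is larger than the gap from the HOMO of partner B to the LUMO of partner A at B3LYP-D3(BJ)/def2-SVP, 4.5 eV.

That leaves the cost, so we clear a corner of the board for energies. Unless something else is named, barriers are counted from the complex of the two partners and given in electronic energy, in the gas phase, at ωB97M-V/def2-TZVP//B3LYP-D3(BJ)/def2-SVP. Let us split the transition state into its two distorted partners: the 27.4 kcal/mol of electronic energy to distort partner A, the 14.7 kcal/mol of electronic energy to distort partner B and the electronic interaction energy of -28.2 kcal/mol between them add up to the barrier of 13.9 kcal/mol in electronic energy above the separated molecules at B3LYP-D3(BJ)/def2-SVP in the gas phase. The step as a whole comes with a reaction energy of -24.9 kcal/mol at ωB97M-V/def2-TZVP//B3LYP-D3(BJ)/def2-SVP in the gas phase, in electronic energy, between the minima at the two ends of the path. The climb itself, counted from the complex, comes out as a 24.7 kcal/mol barrier at ωB97M-V/def2-TZVP//B3LYP-D3(BJ)/def2-SVP in the gas phase, in electronic energy, above the complex of the two partners. The blind forecast of 16.0 kcal/mol for the barrier in electronic energy above the complex of the two partners at ωB97M-V/def2-TZVP//B3LYP-D3(BJ)/def2-SVP in the gas phase was 8.7 kcal/mol too low.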